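Start with what is drawn: `C1C2[C@@H](C=C[C@H](C=2C[C@]([CH:6]=[CH2:1])([C@@H]1C(=C)C)C)O)O.[O-:9][N+:3]#[C:7]c1ccc(F)cc1>>c1(ccc(cc1)[C:7]1[CH2:1][C@H:6]([O:9][N:3]=1)[C@@]1([C@H](C(=C)C)CC2[C@H](O)C=C[C@H](C=2C1)O)C)F`. The substrate has two fused six-membered rings and two hydroxyl groups. One quaternary ring carbon bears a methyl group and a vinyl group made of C6 and C1, with C1 at the terminal end. In the fluorophenyl nitrile oxide, C7 carries the fluorinated ring and is bonded to N3, and N3 is bonded to O9. Two bonds form, C1-C7 and C6-O9, while C1-C6 drops to a single bond and C7-N3 drops from a triple to a double bond. The product carries a new five-membered ring on that quaternary carbon.

In kind, the step is a cycloaddition of a nitrile oxide to a terminal alkene.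

The forecaster had the drawings, the bonds that change, the method and what was asked, and no number. The forecaster reasoned that both new bonds would form in a single step at unequal rates. It reasoned that terminal C1 should bond readily to C7. The forecaster expected O9 to bond later at C6, next to the quaternary carbon. It concluded that C1-C7 should be clearly shorter than C6-O9 in the transition structure. The forecaster judged the vinyl group an unactivated alkene with no electronic help. It argued that bending the linear dipole should be much of the intrinsic cost. The forecaster expected a strong release of energy and so an early transition state with fairly long forming bonds. The forecaster thought the two hydroxyl groups and the aryl ring would bind the partners together beforehand, and that some of this binding would be lost at the saddle point. From these points the forecaster inferred a barrier and a length for each forming bond.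

A neural network potential named OrbMol v2 gave both geometries and energies. The potential approximates ωB97M-V with def2-TZVPD. A small network trained on related steps at the potential's target DFT level corrected geometries and energies alike. Barriers count from the complex of the two partners, as gas-phase electronic energy.

The step as drawn comes out at an energy of reaction of -37.0 kcal/mol from start to end of the path. For the climb, the calculation gives an activation barrier of 26.8 kcal/mol. The blind forecast of 15.0 kcal/mol for the barrier lies 11.8 kcal/mol under the calculated value. Just one starting conformer and arrangement of the partners was followed.

Now the bonds themselves. GFN2-xTB gave the Wiberg bond orders and the charges. Three bonds within the two partners carry a bond order of 1.67 for C1-C6 at the saddle point, a bond order of 2.04 for C7-N3 and a bond order of 1.37 for N3-O9. For scale, the product has C1-C7 at 1.50 Å at the product end and C6-O9 measuring 1.46 Å in the path's last minimum.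

At the saddle point, the new bond to C7 has a bond order of 0.28 for C1-C7 in the transition structure. The computed structure has C1-C7 of length 2.13 Å at the transition state, and the forecast of 2.22 Å for C1-C7 is 0.09 Å longer than the calculated value. The new bond to O9 comes with a bond order of 0.17 for C6-O9. The geometry there gives C6-O9 measuring 2.39 Å at the saddle, and the guess of 2.45 Å for C6-O9 is 0.06 Å longer than the calculated value. Not drawn is a hydrogen bond at the start, from a hydroxyl hydrogen of the substrate to O9.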